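In `FC(F)(F)c1cccc([C@@H:1]2[CH:3]=[C:9](C(F)(F)F)[O:6]2)c1>>FC(F)(F)c1cccc(/[CH:1]=[CH:3]/[C:9](C(F)(F)F)=[O:6])c1`, the saturated carbon C1 bears one hydrogen and a phenyl ring that has a trifluoromethyl group in the meta position, and it is drawn as a stereocentre of defined configuration. Its neighbour C3 bears one hydrogen and is doubly bonded to C9, which bears a second trifluoromethyl group. O6 is bonded to C9 and to C1 and bears no group of its own. The reactant is a four-membered ring of three carbon atoms and one oxygen atom, with one carbon-carbon double bond in the ring. Reactant and product are isomers, each a single molecule. In this step O6-C1 breaks and the ring opens. O6-C9 rises to a double bond, and C9 is a ketone carbon in the open-chain product. C9-C3 drops to a single bond. C3-C1 rises to a double bond, drawn in the (E) form, and C1 is no longer a stereocentre.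

The numbers of 54 reactions of our own computing, each, as drawn, a four-electron ring opening of a 2H-oxete, stand together on a card (a summary in numbers, counted over reactions of one class) of this reaction's class; without exception they start from a 2H-oxete with a group at position 2, the saturated carbon, a 3-methyl or 4-methyl-2H-oxete with a group at position 2, a 2-methyl-2H-oxete with a group at position 3 or 4, or a 2H-oxete with a trifluoromethyl group at position 4 and a group at position 2; where a reaction has more than one path, the card counts the one that forms the new stereogenic double bond in the (E) form. Energies are electronic energies at ωB97M-V/def2-TZVP//B3LYP-D3(BJ)/def2-SVP in the gas phase; a barrier counts from the minimum at the reactant end of the path. Eight of ten barriers of the card lie between 15.2 kcal/mol and 27.5 kcal/mol; the median is 21.2 kcal/mol. Estimating each member by the median of all the others gives a mean absolute error of 3.9 kcal/mol, and 31% of the members come out within two kcal/mol. The estimate for this reaction is 21.3 kcal/mol: the median of the members beside it. Calculated, this reaction's barrier is 20.5 kcal/mol. Held against the range that eight in ten of the card's barriers fill, this barrier lies inside it. The estimate missed by 0.8 kcal/mol, too high; that is smaller than the card's mean error of 3.9 kcal/mol. At the saddle point, the card has O6-C1 between 1.96 Å and 2.01 Å in eight of ten reactions and estimates 1.98 Å; calculated: 1.98 Å.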